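Exam question: what does "the barrier" mean for the step `CC/[CH:6]=[CH:3]/[CH:4]=[CH2:2].COC(=O)C[CH:1]=[O:7]>>CC[C@@H:6]1[CH:3]=[CH:4][CH2:2][C@H:1](CC(=O)OC)[O:7]1`, and which numbers belong to its one saddle point?

C2-C1 and C6-O7 have to form. C1-O7 drops to a single bond, C2-C4 and C3-C6 each drop to a single bond, and C4-C3 rises to a double bond. The step drawn here, read from left to right, is a hetero-Diels-Alder reaction of a diene with a heterodienophile. The product is a six-membered ring holding O7, with the ethyl group on C6, the ester side chain on C1, and a double bond joining C3 and C4. At the transition state the reacting atoms form a ring of six atoms, and the shape is endo.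

How high does this saddle point stand above the two separated molecules? How does that height move with the kind of energy, with the level of theory and with the medium?

The convention comes first: energies are given in electronic energy at ωB97M-V/def2-TZVP//B3LYP-D3(BJ)/def2-SVP in the gas phase and a barrier is counted from the separated molecules, unless something else is named. The calculation arrives at a barrier of 20.1 kcal/mol above the separated molecules, in electronic energy at ωB97M-V/def2-TZVP//B3LYP-D3(BJ)/def2-SVP in the gas phase.

Now the kinds of energy, one by one. Zero-point energy brings a barrier of 22.4 kcal/mol above the separated molecules, in electronic energy with zero-point energy at ωB97M-V/def2-TZVP//B3LYP-D3(BJ)/def2-SVP in the gas phase. Enthalpy comes next, with a barrier of 21.4 kcal/mol above the separated molecules, in enthalpy at ωB97M-V/def2-TZVP//B3LYP-D3(BJ)/def2-SVP in the gas phase. The free energy enters with a barrier of 35.8 kcal/mol above the separated molecules, in free energy (harmonic, 1 atm) at ωB97M-V/def2-TZVP//B3LYP-D3(BJ)/def2-SVP in the gas phase. The treatment of low modes gives a barrier of 36.8 kcal/mol above the separated molecules, in free energy (low modes after Grimme, 1 atm) at ωB97M-V/def2-TZVP//B3LYP-D3(BJ)/def2-SVP in the gas phase. The standard state is the reference pressure or concentration of the dissolved species at which a free energy is quoted. On the other standard state the harmonic free energy stands at a barrier of 33.9 kcal/mol above the separated molecules, in free energy (harmonic, 1 M) at ωB97M-V/def2-TZVP//B3LYP-D3(BJ)/def2-SVP in the gas phase, and the one with low modes at a barrier of 34.9 kcal/mol above the separated molecules, in free energy (low modes after Grimme, 1 M) at ωB97M-V/def2-TZVP//B3LYP-D3(BJ)/def2-SVP in the gas phase.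

What happens to the electronic barrier when the method changes and the geometries stay? Level after level on the same structures (the saddle point and the minima on both sides, from B3LYP-D3(BJ)/def2-SVP), the barrier in electronic energy above the separated molecules in the gas phase reads 14.8 kcal/mol at B3LYP-D3(BJ)/def2-SVP, 18.7 kcal/mol at B3LYP-D3(BJ)/def2-TZVP, 20.2 kcal/mol at ωB97X-D/6-311+G(d,p) and 20.1 kcal/mol at ωB97M-V/def2-TZVP. Against the geometry's own level, from B3LYP-D3(BJ)/def2-SVP to B3LYP-D3(BJ)/def2-TZVP//B3LYP-D3(BJ)/def2-SVP the barrier, counted from the separated molecules, rises by 3.9 kcal/mol; both barriers are in electronic energy in the gas phase. Likewise, from B3LYP-D3(BJ)/def2-SVP to ωB97X-D/6-311+G(d,p)//B3LYP-D3(BJ)/def2-SVP the barrier, counted from the separated molecules, rises by 5.4 kcal/mol; both barriers are in electronic energy in the gas phase.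

The medium comes last, with two continuum treatments for each of two solvents. In the first solvent, at B3LYP-D3(BJ)/def2-SVP, in electronic energy, a conductor-like polarizable continuum model of acetonitrile in place of the gas phase raises the barrier, counted from the separated molecules, by 1.4 kcal/mol, and at B3LYP-D3(BJ)/def2-SVP, in electronic energy, the SMD (solvation model based on density) continuum model of acetonitrile in place of the gas phase raises the barrier, counted from the separated molecules, by 1.7 kcal/mol. In the second solvent, at B3LYP-D3(BJ)/def2-SVP, in electronic energy, a conductor-like polarizable continuum model of toluene in place of the gas phase moves the barrier, counted from the separated molecules, by 0.8 kcal/mol: the two values count as about the same, and at B3LYP-D3(BJ)/def2-SVP, in electronic energy, the SMD (solvation model based on density) continuum model of toluene in place of the gas phase raises the barrier, counted from the separated molecules, by 1.2 kcal/mol.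

Where does the step lead? The step shows a -21.0 kcal/mol reaction energy between the minima at the two ends of the path, in electronic energy at B3LYP-D3(BJ)/def2-SVP in the gas phase. The same step shows a -23.5 kcal/mol reaction energy between the minima at the two ends of the path, in electronic energy at ωB97M-V/def2-TZVP//B3LYP-D3(BJ)/def2-SVP in the gas phase.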